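The ring in which the bonds change has five atoms, and the reaction as drawn names them: `O=[S@@:8](c1ccccc1)[O:5][CH2:6][C:3]#[C:2]c1ccccc1>>O=[S@@:8](c1ccccc1)(=[O:5])[C:2](c1ccccc1)=[C:3]=[CH2:6]`. Read round that ring in the reactant: S8 is bonded to O5, O5 to C6, C6 to C3, and C3 is joined by a triple bond to C2, which carries a phenyl ring. The new bond from C2 to S8 closes the circuit. As drawn, from left to right, this step is a [2,3] rearrangement of a propargyl sulfinate to an allenyl sulfone.

One bond forms, C2-S8, and one breaks, C6-O5. C3-C6 rises to a double bond, O5-S8 rises to a double bond, and C2-C3, triple in the reactant, is double in the product.

What has to be known now? How high is the saddle point between these two ends? If one saddle point can be quoted as several numbers, what does each number count, and from where? Do the figures move when the level changes on fixed geometries? Does a surrounding continuum move them?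

An energy means nothing until its convention is stated. The level here is ωB97M-V/def2-TZVP//B3LYP-D3(BJ)/def2-SVP in the gas phase and the kind of energy electronic energy, save where another is named; a barrier is measured from the minimum at the reactant end of the path. On that footing, the step faces a barrier of 25.8 kcal/mol in electronic energy above the minimum at the reactant end of the path at ωB97M-V/def2-TZVP//B3LYP-D3(BJ)/def2-SVP in the gas phase.

What happens when the geometries stay put and only the level changes? The barrier in electronic energy above the minimum at the reactant end of the path in the gas phase, always with the saddle point and the minima on both sides as optimised at B3LYP-D3(BJ)/def2-SVP, comes to 30.9 kcal/mol at B3LYP-D3(BJ)/def2-SVP, 34.1 kcal/mol at B3LYP/6-31G(d), 32.5 kcal/mol at ωB97X-D/6-311+G(d,p), 26.5 kcal/mol at ωB97X-D/def2-TZVP and 25.8 kcal/mol at ωB97M-V/def2-TZVP.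

Each of these can also be held against the level that optimised the geometries. Take the first alternative: in electronic energy in the gas phase, the change from B3LYP-D3(BJ)/def2-SVP to B3LYP/6-31G(d)//B3LYP-D3(BJ)/def2-SVP raises the barrier, counted from the minimum at the reactant end of the path, by 3.2 kcal/mol. A second comparison has that same starting point: in electronic energy in the gas phase, the change from B3LYP-D3(BJ)/def2-SVP to ωB97X-D/6-311+G(d,p)//B3LYP-D3(BJ)/def2-SVP raises the barrier, counted from the minimum at the reactant end of the path, by 1.6 kcal/mol. The remaining comparison keeps the starting point too, and there in electronic energy in the gas phase, the change from B3LYP-D3(BJ)/def2-SVP to ωB97X-D/def2-TZVP//B3LYP-D3(BJ)/def2-SVP lowers the barrier, counted from the minimum at the reactant end of the path, by 4.4 kcal/mol.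

The medium is the final question, asked for two solvents and two continuum models. For the first solvent, at B3LYP-D3(BJ)/def2-SVP, in electronic energy, a conductor-like polarizable continuum model of acetonitrile in place of the gas phase moves the barrier, counted from the minimum at the reactant end of the path, by 0.7 kcal/mol, which counts as about the same. Under the other model, at B3LYP-D3(BJ)/def2-SVP, in electronic energy, the SMD (solvation model based on density) continuum model of acetonitrile in place of the gas phase lowers the barrier, counted from the minimum at the reactant end of the path, by 1.3 kcal/mol. Turning to the second solvent, at B3LYP-D3(BJ)/def2-SVP, in electronic energy, a conductor-like polarizable continuum model of toluene in place of the gas phase moves the barrier, counted from the minimum at the reactant end of the path, by 0.4 kcal/mol, which counts as about the same. Its other model completes the set: at B3LYP-D3(BJ)/def2-SVP, in electronic energy, the SMD (solvation model based on density) continuum model of toluene in place of the gas phase moves the barrier, counted from the minimum at the reactant end of the path, by 0.1 kcal/mol, which counts as about the same.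

Where does the step lead, once past the saddle point? The path ends with a reaction energy of -0.7 kcal/mol in electronic energy between the minima at the two ends of the path at B3LYP-D3(BJ)/def2-SVP in the gas phase. The same path has a reaction energy of -12.7 kcal/mol in electronic energy between the minima at the two ends of the path at ωB97M-V/def2-TZVP//B3LYP-D3(BJ)/def2-SVP in the gas phase.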